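The bonds to be made and broken are read off `CS[C:8]([O:6][CH2:3][C:7]([Si](C)(C)C)=[CH2:1])=[S:2]>>CS[C:8](=[O:6])[S:2][CH2:1][C:7]([Si](C)(C)C)=[CH2:3]`. S2-C1 forms. O6-C3 breaks. As drawn, from left to right, this step is a [3,3] rearrangement of an O-allylic thiono compound to the S-allylic thiolo compound, drawn as one step.

What is the starting molecule? Its C8 is a thiocarbonyl carbon, with a double bond to S2, a single bond to O6 and a methylthio group. O6 is bonded to the methylene carbon C3, and C3 is joined to C7.

What sits at the far end of that chain? C7 bears a trimethylsilyl group and a double bond to the terminal methylene carbon C1. S2 and C1 are the two atoms that meet, and they are not bonded in the reactant.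

Which other bonds change as drawn, and what does the product look like? C8-O6 rises to a double bond and S2-C8 drops to a single bond, which makes C8 a carbonyl carbon. C3-C7 rises to a double bond and C7-C1 drops to a single bond. C3 is now the terminal methylene carbon, and C1 is a methylene carbon linking C7 to S2.

A solvent model enters by single points alone, on the geometries optimised in the gas phase; every barrier here is an electronic energy at B3LYP-D3(BJ)/def2-SVP; every barrier is taken from the reactant at its lowest located minimum. The transition state computed for this step is a boat. For this step a barrier of 24.8 kcal/mol in the gas phase stands beside one of 24.0 kcal/mol in a conductor-like polarizable continuum model of toluene, and the shift is -0.8 kcal/mol. Across the 367 steps counted in this class, a median shift of -0.9 kcal/mol is found, and a span of -1.3 kcal/mol to -0.3 kcal/mol for eight of ten; this step belongs to those counted and lies within that span. Where a further step of this class comes in, its barrier in the gas phase less 0.9 kcal/mol stands for the one in the conductor-like model of toluene, plus or minus 0.6 kcal/mol, the span's greatest distance from the median; that margin is on the change of medium alone; with 0.6 kcal/mol of margin on 0.9 kcal/mol, eight cases of ten share the sign of the shift, while its size runs from -1.3 kcal/mol to -0.3 kcal/mol. For the step at hand, 24.8 kcal/mol less 0.9 kcal/mol gives 23.9 kcal/mol; computed in the conductor-like model of toluene, the barrier is 24.0 kcal/mol, and that leaves 0.1 kcal/mol, inside the margin; with nothing taken off the gap would be 0.8 kcal/mol.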